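A: The drawing to read from is `COC[C:1](c1ccoc1)=[O+:4][BH3-:7]>>COC[C@H:1](c1ccoc1)[O:4][BH2:7]`. The forecaster thought at once of the furan ring on C1. It reasoned that the ring would donate electron density into the carbonyl group. It reasoned too that this should stabilise the adduct and leave C1 less electrophilic.

B: What step does that drawing show?

A: The step drawn here, read from left to right, is a hydride shift from boron to carbon in the Lewis adduct of a borane and a carbonyl compound.

B: What did the ring mean for the climb?

A: The forecaster expected the ring to raise the barrier relative to a simple aliphatic ketone.

B: And the methoxymethyl group on the same carbon?

A: The forecaster thought it would withdraw weakly by induction. The forecaster judged that its pull should run the other way and be mild.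

B: Anything on the boron side?

A: The forecaster pictured borane as a compact and fairly reactive hydride donor. It reasoned that a carbonyl group coordinated through its oxygen would be strongly activated. The forecaster concluded that these effects should be balanced against the ring in a single estimate of the barrier.

B: What did it picture at the saddle point?

A: The forecaster expected B7-H7 to stretch only modestly from a normal length. It expected H7-C1 to stay considerably longer than a finished bond.

B: And the place of the transition state along the path?

A: The forecaster argued that this pair of bonds would point to an early transition state. It reasoned that a product more stable than the adduct should point the same way.

B: On to the calculation, then. How high is the climb?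

A: What follows is electronic energy at ωB97M-V/def2-TZVP on geometries from B3LYP-D3(BJ)/def2-SVP in the gas phase wherever nothing else is named, with each barrier counted from the minimum at the reactant end of the path. The step comes with a barrier in electronic energy above the minimum at the reactant end of the path at ωB97M-V/def2-TZVP//B3LYP-D3(BJ)/def2-SVP in the gas phase that comes to 13.3 kcal/mol. The blind forecast of 14.0 kcal/mol for the barrier in electronic energy above the minimum at the reactant end of the path at ωB97M-V/def2-TZVP//B3LYP-D3(BJ)/def2-SVP in the gas phase lies 0.7 kcal/mol over the calculated value and counts as a hit.

B: And where does the path end?

A: The step carries a -30.0 kcal/mol reaction energy in electronic energy between the minima at the two ends of the path at ωB97M-V/def2-TZVP//B3LYP-D3(BJ)/def2-SVP in the gas phase.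

B: Now the geometry. Take the bond that breaks.

A: The optimised structure has a B7-H7 distance of 1.23 Å at the reactant end of the path. Next comes a B7-H7 distance of 1.25 Å at the transition state. The forecast of 1.33 Å for B7-H7 is 0.08 Å longer than the calculated value and counts as a hit.

B: And the bond that forms?

A: The saddle point shows an H7-C1 distance of 1.96 Å. The forecast of 1.48 Å for H7-C1 is 0.48 Å shorter than the calculated value. The path ends with an H7-C1 distance of 1.11 Å at the product end of the path.

B: Can you put that in terms of bonding?

A: By bond order is meant the Wiberg bond order in the IAO basis, by charge the IAO charge, at B3LYP-D3(BJ)/def2-SVP. The two bonds to the migrating hydrogen show an H7-C1 bond order of 0.10 at the transition state and a B7-H7 bond order of 0.81. Around the oxygen stand a C1-O4 bond order of 1.30 and a B7-O4 bond order of 0.63.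

B: What do the atoms carry?

A: For the carbon the calculation has 0.36 e on C1 at the reactant end of the path and then 0.40 e on C1 at the transition state. For the boron it has -0.27 e on B7 at the reactant end of the path and then -0.19 e on B7 at the transition state. For the migrating hydrogen it has -0.04 e on H7 at the reactant end of the path and then -0.01 e on H7 at the transition state.

B: How does the path run, and how far have the bonds come at the saddle point?

A: Along the path the bonds change in one stage. H7-C1 has made 9% of its change in bond order at the transition state, and B7-H7 has made 15% of its change in bond order. On average the two forming and breaking bonds stand at 12% of their change in bond order. The pair also shows a synchronicity of 0.74 at the transition state.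

B: Where does that put the saddle point?

A: The blind forecast that the transition state would be early holds: the transition state is early.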